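`CO[B:2](OC)[C@@H:6]1[CH:8]=[CH:5][C:3](C)=[CH:7]1`

A dimethoxyboryl group sits on C6, the one saturated carbon of the five-membered ring, and C6 also bears one hydrogen, as drawn in `CO[B:2](OC)[C@@H:6]1[CH:8]=[CH:5][C:3](C)=[CH:7]1>>CO[B:2](OC)[C@H:8]1[CH:6]=[CH:7][C:3](C)=[CH:5]1`. As drawn, from left to right, this step is a [1,5]-sigmatropic shift of a boryl group around a cyclopentadiene ring. The two sides of this step are mirror images of one molecule, which a drawing without stereo marks does not show: the step is degenerate. In the reactant, the boron atom B2 carries two methoxy groups and is bonded to C6, whose ring neighbours are C7 and C8. C8 bears one hydrogen and is double-bonded to C5, which also bears one hydrogen. C5 is joined by a single bond to C3. C3 carries a methyl group and is double-bonded to C7, which bears one hydrogen. The methyl-bearing carbon C3 stands two ring bonds from C6 and two ring bonds from C8. In the step, B2-C6 breaks and B2-C8 forms, placing B2 on the ring neighbour of its former carbon. C8-C5 drops to a single bond and C3-C7 drops to a single bond. C6-C7 rises to a double bond and C5-C3 rises to a double bond. In the product, C8 is the saturated ring carbon, bearing B2 and one hydrogen, and C6 bears one hydrogen alone. The geometries come from B3LYP-D3(BJ)/def2-SVP; the barriers, electronic energies in the gas phase, count from the reactant at its lowest located minimum. 16.4 kcal/mol at B3LYP-D3(BJ)/def2-SVP, 16.3 kcal/mol at ωB97M-V/def2-TZVP: this step's barrier moves by -0.1 kcal/mol between the two. The median move among 92 steps of its class computed alike is -0.7 kcal/mol; eight of ten of those steps lie between -2.2 kcal/mol and +0.2 kcal/mol: this step lies inside that span. Here the allowance outweighs the class's median move, -0.7 kcal/mol; the barrier at ωB97M-V/def2-TZVP of a next step computed alike is estimated by its barrier at B3LYP-D3(BJ)/def2-SVP with the class's median added, give or take 1.5 kcal/mol: of the steps counted, eight of ten or more bear that out. Left as they are, this step's two barriers are 0.1 kcal/mol apart; the sum with the median, 15.7 kcal/mol, is 0.6 kcal/mol off, within the allowance; here the barrier at B3LYP-D3(BJ)/def2-SVP taken as it is lies nearer than the sum. This step belongs to the 92 steps counted.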